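The bonds to make in `CC[N+:3](=[CH2:8])[O-:4].C[C:5]#[C:2]C(F)F>>CC[N:3]1[CH2:8][C:5](C)=[C:2](C(F)F)[O:4]1` are C8-C5 and O4-C2, and I see none to break outright. C8-N3 drops to a single bond. C5-C2 is drawn triple in the alkyne and double in the ring.

As drawn, from left to right, this step is a 1,3-dipolar cycloaddition of a nitrone to an alkyne.

I take the nitrone now. N3 carries an ethyl group and the formal positive charge. O4 carries the formal negative charge. C8 is a methylene end, joined to N3 by a double bond. That gives me three atoms in a row: C8, N3, O4.

Now the alkyne. C5 carries a methyl group. C2 carries a difluoromethyl group. The two share the triple bond, and each has one group on it.

I match the ends. The methylene end C8 goes to C5, and O4 goes to C2. The three atoms of the nitrone and the two of the alkyne have to close on each other.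

Now the product as drawn. It holds a five-membered ring. I walk round it: N3, C8, C5, C2, O4. The methyl group stays on C5 and the difluoromethyl group stays on C2. The ethyl group stays on N3. The formal charges on N3 and O4 are gone.

That settles what the drawing can tell me. The energy along the way stays open, and so does the place of the transition state on that way. I fix my terms here. Energies are given in electronic energy at B3LYP-D3(BJ)/def2-SVP in the gas phase, unless something else is named, and a barrier is counted from the complex of the two partners. For the bonds, bond orders are Wiberg bond orders in the IAO basis.

I look at the pair C8 and C5, with the pair O4 and C2 beside it. 27% into the stretch of the path in which the bonds change, the electronic energy at B3LYP-D3(BJ)/def2-SVP in the gas phase stands at 12.2 kcal/mol above the complex of the two partners; C8-C5 is 2.39 Å long (bond order 0.17), O4-C2 is 2.25 Å long (0.16).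

Where does the transition state lie? The transition state lies at 43% of the stretch of the path in which the bonds change.

How high is the barrier? The calculation gives a barrier of 14.8 kcal/mol in electronic energy above the complex of the two partners at B3LYP-D3(BJ)/def2-SVP in the gas phase. Beside it I set a barrier of 18.0 kcal/mol in electronic energy above the complex of the two partners at ωB97M-V/def2-TZVP//B3LYP-D3(BJ)/def2-SVP in the gas phase.

How far have the two forming bonds come at the transition state? The two forming bonds have made 32% of their change in bond order at the transition state, on average: by that measure (under 40% early, over 60% late) it is early; where it lies on the way, in per cent of the stretch, is another measure.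

The path runs in one stage.

I go back to C8 and C5, and to O4 and C2. 76% into the stretch of the path in which the bonds change, the electronic energy at B3LYP-D3(BJ)/def2-SVP in the gas phase stands at 4.3 kcal/mol below the complex of the two partners; C8-C5 is 1.71 Å long (bond order 0.84), O4-C2 is 1.77 Å long (0.72).

At 76% of that stretch the path is not yet at its end: the energy there lies 36.9 kcal/mol above the minimum at the product end of the path. The step shows a reaction energy of -41.2 kcal/mol in electronic energy between the minima at the two ends of the path at B3LYP-D3(BJ)/def2-SVP in the gas phase.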